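`CC#CCNc1ccc(S(=O)(=O)[CH2:1][C@@:5]2([C:9](=O)NO)[CH2:7][CH2:8][CH2:4][N:2]([C:3](c3cccc(C)c3)=[O:6])[CH2:10]2)cc1`

Start with the rings: a central piperidine ring carries a benzene ring on each of its arms. One arm runs from N2 through the carbonyl carbon C3 to a methyl-bearing benzene ring. The other runs from quaternary C5 through C1 and a sulfonyl group to a benzene ring bearing a butynylamino group, and C5 also holds the hydroxamic acid at C9. Here is the molecule: `CC#CCNc1ccc(S(=O)(=O)[CH2:1][C@@:5]2([C:9](=O)NO)[CH2:7][CH2:8][CH2:4][N:2]([C:3](c3cccc(C)c3)=[O:6])[CH2:10]2)cc1`. What moves? No bond forms or breaks: this is a piperidine ring leaving its chair. You can read the moving part straight off the drawing: it is the ring path C5-C10-N2-C4-C8-C7. C1 on C5 is equatorial and C9 on C5 is axial in the starting chair. Geometries and energies come from OrbMol v2, a neural network potential.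

The forecaster started from the familiar cost of taking a plain carbocycle out of its chair. N2, held near flat by the aroyl carbonyl, already leaned toward a planar geometry and had softer torsions than carbon, so both the barrier and the end energy were pulled down a little. At quaternary C5, the axial hydroxamic acid carbon C9 was judged to suffer contacts with axial hydrogens, which a twist-boat could partly relieve. Against that, the sulfonylmethyl arm at C1 and the group at C9 had to pass their neighbours through the eclipsing around C5-C7 and C5-C10, which pushed the barrier back toward the usual value. Hydrogen bonds from the hydroxamic acid to a sulfonyl oxygen or to O6 seemed possible in the twist form, but the starting chair was probably well bonded already, so little net change was expected. The forecaster therefore committed to a barrier just under the usual one and an end form somewhat above the start.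

What does the ring do, then? The ring starts as a chair and ends as a boat-like form. C5-C9 turns as well on the way. At the transition state the sum of the three bond angles at N2 comes to 359°; it is about 350° in the chair and about 360° in the boat-like form. At the transition state the twist about N2-C3 (zero when flat) comes to about 5°. The total pucker of the ring is 0.55 Å in the chair, 0.56 Å at the transition state and 0.72 Å in the boat-like form.

How much does the passage cost? The zero is the starting minimum, the scale gas-phase electronic energy. You pay a 7.9 kcal/mol barrier. Only one starting conformer was followed. For the barrier the guess was 9.5 kcal/mol, 1.6 kcal/mol too high.

And where does the step end? Counted from the start, the final form is 4.1 kcal/mol higher. You then face a return barrier of 3.8 kcal/mol. For end minus start the guess was 4.0 kcal/mol, 0.1 kcal/mol too low. The opposite chair lies beyond this step and was left out. Whether this chair is the lower of the two was not computed. The potential was fitted to reproduce ωB97M-V/def2-TZVPD.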